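`C[O:1]/[C:4](C)=[N:6]\[H].C[N:9]=[O:5]`

What has to be known before a barrier means anything? Start with the ring at the saddle point: the reacting atoms N9, O1, C4, N6, H6 and O5 form a ring of six atoms, closed by the bond from O5 back to N9. The partners are `[H]/[N:6]=[C:4](/C)[O:1]C` and `C[N:9]=[O:5]`. Which bonds change inside that ring? N9-O1 forms and O5-H6 forms, while H6-N6 breaks and O1-C4 breaks. N9-O5 drops to a single bond. C4-N6 is drawn double in `[H]/[N:6]=[C:4](/C)[O:1]C` and triple in `C[C:4]#[N:6]`. H6 passes from N6 to O5, and O1 with its methyl group passes from C4 to N9, in the same step. What remains is `CC#N` and `CON(C)O`.

Where do the energies of this step come from? The saddle point and the minima on both sides were optimised at B3LYP-D3(BJ)/def2-SVP, and every other level here is a single point on those geometries. Two questions stay open: how high is the barrier at each level, and how far apart do the levels put the numbers?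

One convention comes in here: unless something else is named, an energy here is an electronic energy at B3LYP-D3(BJ)/def2-SVP in the gas phase, and a barrier is counted from the separated molecules. How high is the saddle point, then? The calculation gives a 44.1 kcal/mol barrier in electronic energy above the separated molecules at B3LYP-D3(BJ)/def2-SVP in the gas phase. What does a single point give for the same saddle point? The next level brings a 56.5 kcal/mol barrier in electronic energy above the separated molecules at M06-2X/def2-TZVP//B3LYP-D3(BJ)/def2-SVP in the gas phase. Another single point brings a 55.0 kcal/mol barrier in electronic energy above the separated molecules at ωB97M-V/def2-TZVP//B3LYP-D3(BJ)/def2-SVP in the gas phase.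

And the two sides of the step, how far apart do they lie? The optimised structures have a 16.9 kcal/mol reaction energy in electronic energy between the separate, relaxed molecules of the two sides at B3LYP-D3(BJ)/def2-SVP in the gas phase. The single points on them have a 13.0 kcal/mol reaction energy in electronic energy between the separate, relaxed molecules of the two sides at M06-2X/def2-TZVP//B3LYP-D3(BJ)/def2-SVP in the gas phase. The remaining level has a 14.4 kcal/mol reaction energy in electronic energy between the separate, relaxed molecules of the two sides at ωB97M-V/def2-TZVP//B3LYP-D3(BJ)/def2-SVP in the gas phase.

A sceptic still wants the distance between levels for the barrier itself: how many kilocalories separate the geometry's own level from each single point, and in which direction? For the first pair, going from B3LYP-D3(BJ)/def2-SVP to M06-2X/def2-TZVP//B3LYP-D3(BJ)/def2-SVP, in electronic energy in the gas phase, raises the barrier, counted from the separated molecules, by 12.4 kcal/mol. For the second pair, going from B3LYP-D3(BJ)/def2-SVP to ωB97M-V/def2-TZVP//B3LYP-D3(BJ)/def2-SVP, in electronic energy in the gas phase, raises the barrier, counted from the separated molecules, by 10.9 kcal/mol.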